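`[c:1]1(-[c:6]2[n:3]n[c:9]([n:10]2-[c:4]2[c:12](ccc[cH:11]2)[F:5])[CH2:8]C)ncc(c[cH:7]1)-c1ccccc1`

The part that moves is the bond N10-C4, which joins the triazole ring to the fluorophenyl ring in `[c:1]1(-[c:6]2[n:3]n[c:9]([n:10]2-[c:4]2[c:12](ccc[cH:11]2)[F:5])[CH2:8]C)ncc(c[cH:7]1)-c1ccccc1`. The motion is a biaryl-type turn through the plane. To read the motion, take the surroundings of that bond in turn. Of the four atoms beside the axis, C6 bears an aryl ring, C9 bears a methylene carbon, C11 bears a hydrogen and C12 bears a fluorine. The methylene carbon on C9 carries H8 and a methyl group, and the aryl ring on C6 is a pyridine ring, attached through C1, with a phenyl group on its far side. In the flat form C9 lines up with C11, and C6 with C12. A second flat form, C9 beside C12, was left out. The path treated here is the one through the first pairing. Coordinates and energies rest on OrbMol v2, a neural network potential.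

The forecaster, working from the drawing alone, read the triazole as carrying substituents on both flanks of N10, an ethyl group on C9 and a large pyridyl ring on C6, while the fluorophenyl ring offered only a small fluorine on C12 and a hydrogen on C11. With both flanks occupied, the forecaster judged that the resting form kept the rings nearly perpendicular, since conjugation across N10-C4 was too weak to compete with the crowding. It reasoned that the unequal flanks and some offset stacking between the pyridyl and fluorophenyl rings tilted the twist a little short of a right angle. Passing through the plane, it thought, pressed the ethyl group against the hydrogen on C11, which was tolerable as the ethyl could turn its methyl away, whereas the pyridyl on C6 against the fluorine on C12 was the harder contact, even with the pyridyl turned edge-on at the cost of its conjugation. It weighed the wide outer angles of the triazole, which splayed the flanking groups, together with bending and buckling of the rings. It decided that fluorine was small enough to give a moderate hindered rotation rather than a locked axis.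

The calculation then followed the turn from the first minimum to the second. The angle between the two ring planes moves from about 70° through 8° in the transition structure to about 60°. A turn about C6-C1 comes with the motion. The torsion C9-N10-C4-C12 is -179° at the saddle, and N10-C4 passes from 1.42 Å in the first minimum to 1.44 Å in the transition state and to 1.42 Å in the second minimum. The angle N10-C4-C12 passes from 120° through 125° in the transition structure to 120°. Where C9 passes C11, the nearest approach is H8···H11 at 1.89 Å, and where C6 passes C12, the nearest approach is C1···F5 at 2.51 Å. Barriers count from the starting form, as gas-phase electronic energy. The turn requires a climb of 21.5 kcal/mol to the saddle point. The path started from a single initial conformer. The profile also holds a barrier of 15.8 kcal/mol for the way back. The step ends 5.7 kcal/mol above its start. The potential was built to copy ωB97M-V with def2-TZVPD. Set beside these results, the forecast receives two verdicts. The guess of 15.0 kcal/mol for the barrier ended up 6.5 kcal/mol too low. On the twist at the start the forecaster gave 74°, which is about 4° too wide.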